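The bonds to make and break come straight off `FC(F)[C:4]#[N+:8][N-:6][C:3](C(F)(F)F)=[CH2:5]>>FC(F)[C:4]1=[N:8][N:6]=[C:3](C(F)(F)F)[CH2:5]1`. C4-C5 forms: it joins C4, which carries the difluoromethyl group, to the methylene end C5. The chain closes, so the right side shows a five-membered ring of C4, N8, N6, C3 and C5. C3-C5 drops to a single bond, and N6-C3 rises to a double bond. C4-N8 is drawn triple on the left and double on the right. The plus charge on N8 and the minus charge on N6 are gone from the right side, and the trifluoromethyl group stays on C3. As drawn, from left to right, this step is a 1,5-electrocyclisation of an N-vinyl nitrile imine.

Anyone planning to make this ring has two questions. How high is the barrier, and how far does that number differ from one level of theory to another? The saddle point and the minima on both sides were optimised at B3LYP-D3(BJ)/def2-SVP, and each other level named here is a single point on those geometries. Here the level is B3LYP-D3(BJ)/def2-SVP in the gas phase, energies are told in electronic energy and a barrier is measured from the reactant at its lowest located minimum, save where something else is named. For the step as drawn, the calculation finds a barrier of 18.4 kcal/mol in electronic energy above the reactant at its lowest located minimum at B3LYP-D3(BJ)/def2-SVP in the gas phase. The ring comes with a reaction energy that comes to -40.3 kcal/mol in electronic energy between the reactant and the product, each at its lowest located minimum at B3LYP-D3(BJ)/def2-SVP in the gas phase.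

Now the other levels, one functional after another. The first single point keeps the basis set and comes to a barrier of 19.3 kcal/mol in electronic energy above the reactant at its lowest located minimum at B3LYP/def2-SVP//B3LYP-D3(BJ)/def2-SVP in the gas phase. For the ring, this single point has a reaction energy that comes to -39.7 kcal/mol in electronic energy between the reactant and the product, each at its lowest located minimum at B3LYP/def2-SVP//B3LYP-D3(BJ)/def2-SVP in the gas phase. Going from B3LYP-D3(BJ)/def2-SVP to B3LYP/def2-SVP//B3LYP-D3(BJ)/def2-SVP, in electronic energy in the gas phase, moves the barrier, counted from the reactant at its lowest located minimum, by 0.9 kcal/mol: the two values count as about the same.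

What happens when the basis set is swapped? The next single point has a barrier of 16.6 kcal/mol in electronic energy above the reactant at its lowest located minimum at B3LYP-D3(BJ)/6-31G(d)//B3LYP-D3(BJ)/def2-SVP in the gas phase, and its figure for the ring is a reaction energy that comes to -43.9 kcal/mol in electronic energy between the reactant and the product, each at its lowest located minimum at B3LYP-D3(BJ)/6-31G(d)//B3LYP-D3(BJ)/def2-SVP in the gas phase. Going from B3LYP-D3(BJ)/def2-SVP to B3LYP-D3(BJ)/6-31G(d)//B3LYP-D3(BJ)/def2-SVP, in electronic energy in the gas phase, lowers the barrier, counted from the reactant at its lowest located minimum, by 1.8 kcal/mol.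

Another functional comes next, in two basis sets. With M06-2X/6-31G(d), the saddle point stands at a barrier of 17.5 kcal/mol in electronic energy above the reactant at its lowest located minimum at M06-2X/6-31G(d)//B3LYP-D3(BJ)/def2-SVP in the gas phase. The ring then carries a reaction energy that comes to -49.7 kcal/mol in electronic energy between the reactant and the product, each at its lowest located minimum at M06-2X/6-31G(d)//B3LYP-D3(BJ)/def2-SVP in the gas phase. Going from B3LYP-D3(BJ)/def2-SVP to M06-2X/6-31G(d)//B3LYP-D3(BJ)/def2-SVP, in electronic energy in the gas phase, moves the barrier, counted from the reactant at its lowest located minimum, by 0.9 kcal/mol: the two values count as about the same.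

The same functional in its other basis set yields a barrier of 17.9 kcal/mol in electronic energy above the reactant at its lowest located minimum at M06-2X/6-311+G(d,p)//B3LYP-D3(BJ)/def2-SVP in the gas phase. On the product side there is a reaction energy that comes to -48.7 kcal/mol in electronic energy between the reactant and the product, each at its lowest located minimum at M06-2X/6-311+G(d,p)//B3LYP-D3(BJ)/def2-SVP in the gas phase. Going from B3LYP-D3(BJ)/def2-SVP to M06-2X/6-311+G(d,p)//B3LYP-D3(BJ)/def2-SVP, in electronic energy in the gas phase, moves the barrier, counted from the reactant at its lowest located minimum, by 0.5 kcal/mol: the two values count as about the same.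

One functional remains on these geometries. Its single point shows a barrier of 16.4 kcal/mol in electronic energy above the reactant at its lowest located minimum at ωB97X-D/6-311+G(d,p)//B3LYP-D3(BJ)/def2-SVP in the gas phase. For the ring it has a reaction energy that comes to -50.9 kcal/mol in electronic energy between the reactant and the product, each at its lowest located minimum at ωB97X-D/6-311+G(d,p)//B3LYP-D3(BJ)/def2-SVP in the gas phase. Going from B3LYP-D3(BJ)/def2-SVP to ωB97X-D/6-311+G(d,p)//B3LYP-D3(BJ)/def2-SVP, in electronic energy in the gas phase, lowers the barrier, counted from the reactant at its lowest located minimum, by 2.0 kcal/mol.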